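`COC(=O)Cc1cc[n:6]cc1.[CH2:3]1[O:9][O:4]1`

Let us begin with what the board shows. N6 is the ring nitrogen of a six-membered ring. Both ring atoms next to it are carbons bearing only hydrogen, and the ring carbon opposite N6 bears a methylene that leads on to the ester group. The partner is a three-membered ring of C3, O4 and O9, in which O9 is bonded to both O4 and C3, and C3 carries two hydrogens. We write the step out in full: `COC(=O)Cc1cc[n:6]cc1.[CH2:3]1[O:9][O:4]1>>COC(=O)Cc1cc[n+:6]([O-:9])cc1.[CH2:3]=[O:4]`. The step drawn here, read from left to right, is an oxidation of a pyridine at nitrogen to its N-oxide by a dioxirane. As drawn, N6-O9 forms, O9-O4 breaks and O9-C3 breaks. O4 stays on C3, and O4-C3 rises to a double bond.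

From the structures one would expect the lone pair of N6 to attack O9 along the axis of the O9-O4 bond. The forecaster reasoned that O9-O4 should stretch under this attack and that its electrons should move onto O4. It argued that O9-C3 would have no reason to break until O9-O4 was essentially gone. The forecaster expected O9-O4 to change first and O9-C3 to trail behind it. The path should run in two stages, displacement at oxygen and then expulsion of formaldehyde. The forecaster reasoned that a very exothermic step with a weak bond breaking should have an early transition state. The forecaster judged that the ester group would act only mildly on N6. It guessed a value for the barrier as well.

Now we turn to the calculation. The setting, unless another is named: electronic energy, B3LYP-D3(BJ)/def2-SVP, the gas phase, with a barrier measured from the complex of the two partners. Throughout, by bond order is meant the Wiberg bond order in the IAO basis.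

Where does the transition state lie? The transition state is reached at 46% of the stretch of the path in which the bonds change. Our eye goes to O9 and its three contacts: once 46% of the stretch of the path in which the bonds change lies behind, the electronic energy at B3LYP-D3(BJ)/def2-SVP in the gas phase has come to 15.9 kcal/mol above the complex of the two partners; N6-O9 measures 1.77 Å (bond order 0.51), O9-O4 measures 1.95 Å (0.44), O9-C3 measures 1.45 Å (0.83). The blind forecast that the transition state would be early holds: at the transition state the three forming and breaking bonds stand, on average, at 37% of their change in bond order; under 40% counts as early and over 60% as late, so it is early; the per cent of the stretch measures something else, the place on the way.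

How high is this transition state? The calculation finds a 24.6 kcal/mol barrier in electronic energy above the complex of the two partners at ωB97M-V/def2-TZVP//B3LYP-D3(BJ)/def2-SVP in the gas phase. Right beside it stands a 15.9 kcal/mol barrier in electronic energy above the complex of the two partners at B3LYP-D3(BJ)/def2-SVP in the gas phase. The blind forecast of 14.0 kcal/mol for the barrier in electronic energy above the complex of the two partners at B3LYP-D3(BJ)/def2-SVP in the gas phase lies 1.9 kcal/mol under the calculated value and counts as a hit.

Do the two bonds that break at O9 change together or one after the other? The blind forecast that O9-O4 would change before O9-C3 along the path holds: along the path O9-C3 lags behind O9-O4. On the same stretch, O9-O4 is half changed at 41% of the stretch of the path in which the bonds change, and O9-C3 is half changed at 69% of that stretch. As for the shape of the path, the blind forecast that the path would run in two stages does not hold: the path has a single stage.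

Then we look again at N6-O9, O9-O4 and O9-C3: once 74% of the stretch of the path in which the bonds change lies behind, the electronic energy at B3LYP-D3(BJ)/def2-SVP in the gas phase has come to 2.3 kcal/mol below the complex of the two partners; N6-O9 measures 1.45 Å (bond order 1.01), O9-O4 measures 2.23 Å (0.12), O9-C3 measures 1.68 Å (0.46). At 74% of that stretch the path is not yet at its end: the energy there lies 34.7 kcal/mol above the minimum at the product end of the path. For the step as drawn the calculation has a reaction energy that comes to -37.0 kcal/mol in electronic energy between the minima at the two ends of the path at B3LYP-D3(BJ)/def2-SVP in the gas phase.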